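`Fc1ccc([C@@H:2]2[CH2:1][CH:5]=[N:8]2)cc1>>Fc1ccc(/[CH:2]=[N:8]/[CH:5]=[CH2:1])cc1`

`Br[C@@H:2]1[CH2:1][CH:5]=[N:8]1>>Br/[CH:2]=[N:8]/[CH:5]=[CH2:1]`

The two reactions drawn here belong to one class: read from left to right, each is a four-electron ring opening of a 1-azetine.

What stays the same in the 4-fluorophenyl member and the bromo member is the ring and its reacting atoms: each starts from a four-membered ring of C1, C2, N8 and C5, in which C1 is a methylene carbon, C5 carries one hydrogen and is double-bonded to N8, and C2 carries one hydrogen, closes the ring between N8 and C1, and is a stereocentre as drawn. In both reactions the C1-C2 bond breaks and the ring opens. No new pair of atoms becomes bonded in the drawing; the change lies in the bonds that remain. C1-C5 rises to a double bond, N8-C2 rises to a double bond, and C5-N8 drops to a single bond. The one group that differs stands on C2, an atom of the bond that breaks: the 4-fluorophenyl member carries there a benzene ring with fluorine at the position opposite its point of attachment, and the bromo member carries a bromine atom. Each product is an open chain running from the methylene end C1 through C5 and N8 to C2, which keeps the group it carried in the ring.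

The barriers are given in electronic energy, all of them at B3LYP-D3(BJ)/def2-SVP; the energies in both media rest on the geometries optimised in the gas phase; at 1.0 kcal/mol or less a gap counts as too close to call; either member's barrier starts from the reactant at its lowest located minimum.

In the gas phase the barrier is 25.5 kcal/mol for the 4-fluorophenyl member and 29.4 kcal/mol for the bromo member: the 4-fluorophenyl member has the lower barrier, by 3.9 kcal/mol.

The 4-fluorophenyl member comes to a barrier of 25.7 kcal/mol in a conductor-like polarizable continuum model of toluene, the bromo member to one of 30.0 kcal/mol: the two lie 4.3 kcal/mol apart, and the 4-fluorophenyl member has the lower barrier.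

With the change of medium the 4-fluorophenyl member's barrier moves by +0.2 kcal/mol and the bromo member's by +0.6 kcal/mol; with its sign, as the bromo member's barrier less the 4-fluorophenyl member's, the gap reads +3.9 kcal/mol and then +4.3 kcal/mol: a move of 0.4 kcal/mol.

For the 399 pairs counted in this class, which 336 reactions make up, a barrier's move has a median size of 0.2 kcal/mol, a gap's move one of 0.2 kcal/mol, and eight of ten gaps move by no more than 0.5 kcal/mol; 266 of the pairs have a gap that is called in the gas phase: in the conductor-like model of toluene the order is kept in 256 of these, turned round in none and too close to call in 10; this pair is one of those counted.

Should a further pair of this class come up, take the gap in the gas phase as the estimate of the gap in the conductor-like model of toluene, usually to within 0.5 kcal/mol; a barrier by itself moves by 0.2 kcal/mol in the median, no further than a gap (0.2 kcal/mol); what is counted is what the change of medium does to a pair's gap, not the error of the continuum model.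

This pair's gap moves by 0.4 kcal/mol, within the allowance of 0.5 kcal/mol; and the order stands: the lower barrier is the 4-fluorophenyl member's in the gas phase and in the conductor-like model of toluene.

How often such an estimate holds was counted on some computed cases of the class; for further cases it may hold less often.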